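The forecaster could see the drawn structures, the bonds that change, and the setting of the calculation. It could see no energy, no length and no charge. The starting material is `C=C(N)N(O)NN`, with labels `C=C(N)[N:5]([OH:9])[NH:8]N`. N5 carries a hydroxyl group, O9-H9, and is joined to N8, which carries H8 and an amino group. The products as drawn are `[H][H]` and `C=C(N)[N:5]([O-:9])[N:8]=[NH2+]`. To get there, O9-H9 breaks, N8-H8 breaks, and H9-H8 forms. In the heavy product O9 is drawn with a negative formal charge, and the nitrogen of the former amino group is drawn with a positive one and a double bond to N8. At the transition state the reacting atoms make a ring of five: O9, N5, N8 and the two hydrogens.

From these drawings the forecaster reasoned that the two hydrogens would leave as one molecule in a single event, with nothing outside the molecule to help. It thought that the hydrogen on oxygen would act as a proton and that the hydrogen on N8 would carry some hydride character. To the forecaster this polarity match should ease the meeting of the two hydrogens. The forecaster argued that the reorganisation of several bonds at once would still be costly, and that a charge-separated product without any surrounding medium would be poorly stabilised and would add to the cost. The barrier was therefore expected to be a high one. The forecaster inferred that an energetically costly product should push the transition state toward the product side, so it expected a late one. A late saddle point would mean, in the forecaster's view, that the two hydrogens should already sit close to one another while the bond from oxygen to its hydrogen should be clearly stretched.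

Now to the optimised structures, geometry to begin with. The hydroxyl bond starts with an O9-H9 distance of 0.98 Å at the reactant end of the path, and at the saddle point the calculation finds an O9-H9 distance of 1.31 Å at the transition state. For this bond, the forecast of 1.35 Å for O9-H9 is 0.04 Å longer than the calculated value and counts as a hit. The other bond to be given up starts with an N8-H8 distance of 1.03 Å at the reactant end of the path and reaches an N8-H8 distance of 1.53 Å at the transition state. Between the two hydrogens the saddle point has an H9-H8 distance of 1.05 Å, and the released molecule ends with an H9-H8 distance of 0.76 Å at the product end of the path. The blind forecast of 0.95 Å for H9-H8 at the transition state is 0.10 Å shorter than the calculated value and counts as a hit.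

The motion across the saddle point belongs to a single imaginary frequency of 1669i cm-1. In that motion, of the stretching of the three forming and breaking bonds in the imaginary mode, H9-H8 makes up 49%.

How far have the bonds come at that point? A word on conventions is needed here: the charges are IAO charges and the bond orders are of Wiberg's kind, in the IAO basis, at B3LYP-D3(BJ)/def2-SVP. The computed structure carries a bond order of 0.44 for H9-H8 at the transition state, a bond order of 0.40 for N8-H8 and a bond order of 0.46 for O9-H9. Counted as progress, the three forming and breaking bonds have made 49% of their change in bond order on average. The ring also shows a synchronicity of 0.94 at the transition state, and along the path the bonds change in one stage. The charges on the two hydrogens can be followed as well. H8 goes from a charge of 0.20 e on H8 at the reactant end of the path to a charge of -0.07 e on H8 at the transition state. H9 goes from a charge of 0.31 e on H9 at the reactant end of the path to a charge of 0.13 e on H9 at the transition state. On the place of the saddle point along the path, the blind forecast that the transition state would be late does not hold: the saddle point is central.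

Last comes the cost in energy. For everything that follows, the level is ωB97M-V/def2-TZVP//B3LYP-D3(BJ)/def2-SVP in the gas phase and the energies are given in electronic energy, unless something else is named; a barrier is counted from the minimum at the reactant end of the path. From one end of the path to the other the calculation gives an 8.3 kcal/mol reaction energy in electronic energy between the minima at the two ends of the path at ωB97M-V/def2-TZVP//B3LYP-D3(BJ)/def2-SVP in the gas phase. The climb to the five-membered ring of reacting atoms is a barrier in electronic energy above the minimum at the reactant end of the path at ωB97M-V/def2-TZVP//B3LYP-D3(BJ)/def2-SVP in the gas phase that comes to 55.8 kcal/mol. As to that height, the blind forecast of 58.0 kcal/mol for the barrier in electronic energy above the minimum at the reactant end of the path at ωB97M-V/def2-TZVP//B3LYP-D3(BJ)/def2-SVP in the gas phase lies 2.2 kcal/mol over the calculated value.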